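`[CH:3]#[N+:7][O-:5].CO/[CH:9]=[CH:6]/C=O>>CO[C@@H:9]1[CH:3]=[N:7][O:5][C@H:6]1C=O`

`[CH:3]#[N+:7][O-:5].O=C/[CH:6]=[CH:9]/c1ccco1>>O=C[C@H:6]1[O:5][N:7]=[CH:3][C@@H:9]1c1ccco1`

One class holds both reactions shown: taken from left to right as drawn, either one is a 1,3-dipolar cycloaddition of a nitrile oxide to an alkene.

In the methoxy member and the 2-furyl member alike, the left-hand side holds the same nitrile oxide: the chain C3, N7, O5, with a hydrogen on C3, a positive formal charge on N7 and a negative one on O5. Beside it stands an alkene with the double bond C9-C6, and C6 carries a formyl group in both members. The right-hand side of each reaction is one molecule with a five-membered ring of C3, N7, O5, C6 and C9. Two new bonds close that ring: C3-C9 forms and O5-C6 forms. The double bond C9-C6 drops to a single bond, and C3-N7, triple on the left-hand side, is double on the right-hand side. No bond between two labelled atoms is gone; the formal charges on N7 and O5 are. The one group that is changed stands on C9: the methoxy member has a methoxy group there, bound through its oxygen, and the 2-furyl member has a 2-furyl ring, bound through the ring carbon next to the ring oxygen. On each side this group sits directly on C9, an atom whose bonds change: an alkene carbon on the left-hand side, a ring carbon bonded to C3 and C6 on the right-hand side.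

The same structures, those optimised in the gas phase, are used in both media; reaction energies are ranked with their signs, the more negative being the lower, and not ranked at 1.0 kcal/mol or less apart; what is compared throughout is the electronic reaction energy at B3LYP-D3(BJ)/def2-SVP; one definition serves both members: right-hand side less left-hand side, taken between the separate, relaxed molecules of the two sides.

In the gas phase the reaction energy of the methoxy member is -28.3 kcal/mol and that of the 2-furyl member -30.6 kcal/mol: the 2-furyl member is lower in reaction energy by 2.3 kcal/mol.

Taken in a conductor-like polarizable continuum model of toluene, the reaction energy is -26.8 kcal/mol in the methoxy member's case and -29.4 kcal/mol in the 2-furyl member's: the 2-furyl member is lower in reaction energy by 2.6 kcal/mol.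

Subtracting the methoxy member's reaction energy from the 2-furyl member's gives the energy of a formal exchange: the 2-furyl member's reaction forwards, the methoxy member's backwards.

On going from the gas phase to the conductor-like model of toluene the reaction energy of the methoxy member shifts by +1.5 kcal/mol, the one of the 2-furyl member by +1.2 kcal/mol: the difference goes from -2.3 kcal/mol to -2.6 kcal/mol, a change of 0.3 kcal/mol.

For 865 pairs from 961 reactions of the class, a reaction energy shifts by 0.4 kcal/mol in the median, a difference by 0.3 kcal/mol (sizes only); eight in ten differences change by 0.7 kcal/mol at most; a lower member is named in the gas phase in 624 pairs; in the conductor-like model of toluene that member stays lower in 589, gives way in none, and the call is too close in 35; that count includes this pair.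

If the pair is a new one of this class, estimate the difference in the conductor-like model of toluene by the one in the gas phase; eight times out of ten the two lie within 0.7 kcal/mol; the lower member stays the lower in 589 of 624 pairs that can be ranked; single reaction energies are shifted more, but less than twice as much: 0.4 kcal/mol against 0.3 kcal/mol in the median; the accuracy of the continuum model is not what these counts test.

Carried over unchanged, this pair's difference would be off by 0.3 kcal/mol, within the 0.7 kcal/mol allowed; in the gas phase as in the conductor-like model of toluene, the lower reaction energy belongs to the 2-furyl member.

How often such an estimate holds was counted on some computed cases of the class; for further cases it may hold less often.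

The gas-phase reaction energies are better taken from ωB97M-V/def2-TZVP, which on the same geometries gives -36.5 kcal/mol for the methoxy member and -40.3 kcal/mol for the 2-furyl member.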